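When a paper quotes a barrier for this step, how far does the number depend on what surrounds the molecule?

Start with what is drawn: `CO[C:1](=[O:6])[N:7](C)[SiH3:8]>>CO/[C:1]([O:6][SiH3:8])=[N:7]\C`. On the left, C1 carries three groups: a methoxy group, the doubly bonded O6, and N7. N7 also has three neighbours: C1, a methyl group and the silyl group, whose silicon is Si8. That silicon bears three hydrogens besides its bond to N7. O6 has one neighbour, C1, and both of its bonds go there.

Now read the right side in the same way. Si8 again has three hydrogens and one bond to a heavy atom, but that atom is now O6. So Si8-O6 forms and Si8-N7 breaks. One bond to silicon is made and one is given up. N7 and O6 are each bonded to C1, so the silyl group passes between two atoms that share one carbon neighbour.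

Next, count the bonds at those two atoms. N7 gives up silicon and still has three bonds on the right, as N7-C1 rises to a double bond. O6 takes on silicon and still has two bonds, as C1-O6 drops to a single bond. The double bond at C1 has thus changed partner, from oxygen to nitrogen. C1 keeps the same three neighbours. The methoxy group on C1, the methyl group on N7 and the hydrogens on silicon stay as drawn. No atom bears a formal charge on either side, and neither side has a ring. The drawing gives the bonds that change, and the height of the barrier between the two structures takes a calculation.

Each number in a solvent rests on single points at the gas-phase geometries, in electronic energy at B3LYP-D3(BJ)/def2-SVP, and is set against the gas phase; the barrier is counted from the minimum at the reactant end of the path; up to 0.5 kcal/mol counts as about the same. For this step the calculation finds a barrier of 19.8 kcal/mol in the gas phase. Acetonitrile raises the barrier by 0.2 kcal/mol in the conductor-like model and lowers it by 0.3 kcal/mol in SMD: both count as about the same as in the gas phase. Toluene raises the barrier by 0.1 kcal/mol in the conductor-like model and lowers it by 0.1 kcal/mol in SMD: both count as about the same as in the gas phase. Between the two solvents in the conductor-like model the barrier differs by 0.1 kcal/mol, which counts as about the same. By charge is meant the IAO charge. The labelled atoms as drawn are the carbonyl carbon C1, its oxygen O6, the nitrogen N7 and the silicon Si8: Si8-O6 forms, Si8-N7 breaks, N7-C1 rises to a double bond and C1-O6 drops to a single bond. The labelled atoms bear about as much charge, whatever its sign, at the transition state as at the reactant end of the path. Take 100 steps computed alike whose labelled atoms bear about as much charge, signs aside, at the transition state: acetonitrile in the conductor-like model lowers the barrier in 48 of them, leaves it about the same in 35 and raises it in 17; this step is among the 35 with about the same barrier; in SMD acetonitrile leaves this step's barrier about the same.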